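`C=[CH:7]C.N[C:4](N)(O)[CH:2]=O`

Which bonds have to be made and broken among C4, C2, C7 and H7? Read the step as drawn: `C=[CH:7]C.N[C:4](N)(O)[CH:2]=O>>N[CH:4](N)O.C=[C:7](C)[CH:2]=O`. In this step a carbon-carbon bond forms, a carbon-hydrogen bond forms, a carbon-carbon bond breaks and a carbon-hydrogen bond breaks; the steps of its class, steps that start from two molecules, taken from a public data set and computed anew, all share this pattern of bonds between the same elements. Membership goes by the changing bonds and by which of them share an atom, not by what else the molecules bear; the largest member has 10 non-hydrogen atoms.

Start with propene. Its middle carbon, C7, carries H7, a methyl group and a double bond to the methylene end. The other molecule is a small aldehyde. Its formyl carbon, C2, bears one hydrogen and a double bond to oxygen, and it is attached to C4. What sits on C4 besides C2? You find two amino groups and a hydroxyl group. Which bonds are lost? C7-H7 breaks, and C4-C2 breaks. At the saddle point the reacting atoms C4, C2, C7 and H7 form a ring of four atoms. What is new in the products? C4-H7 forms, and C4 now bears the former H7 beside the two amino groups and the hydroxyl group. C2-C7 forms, and C7 now bears the formyl group beside its methyl group and its methylene end, which gives an aldehyde with a carbon-carbon double bond next to the formyl carbon.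

In this class two molecules meet at the saddle point; level, geometries and harmonic frequencies: B3LYP-D3(BJ)/def2-SVP, gas phase; both barriers count from the separated molecules. Vibrations keep half a quantum each even at absolute zero: the zero-point energy; its change on the way to the saddle point goes into the barrier. In electronic energy the barrier is 68.5 kcal/mol, with zero-point energy 67.6 kcal/mol: this step's correction comes to -0.9 kcal/mol. 85 steps of the class are counted: their median correction is -1.5 kcal/mol, and four of five run from -2.5 kcal/mol to -0.6 kcal/mol; this step's correction lies inside that range. With 1.5 kcal/mol taken off, the electronic barrier met the barrier with zero-point energy within 1.0 kcal/mol in at least four of five counted steps; the same serves for a further step of the class. Checked on this step itself: 67.0 kcal/mol from the rule, 67.6 kcal/mol from the calculation, a distance of 0.6 kcal/mol, inside the margin.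

How often such an estimate holds was counted on some computed cases of the class; for further cases it may hold less often.

B3LYP-D3(BJ)/def2-SVP puts this step's electronic barrier too low: on the same geometries ωB97M-V/def2-TZVP gives 76.7 kcal/mol.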